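For the step `COC(OC)[CH2:2][C:8][N:6](C)C>>COC(OC)/[CH:2]=[CH:8]\[N:6](C)C`, with H2-C8 to make and H2-C2 to break, what happens at the reacting atoms, and how far is its barrier corrected?

As drawn, from left to right, this step is a 1,2-shift of hydrogen in a singlet carbene.

The bond to be made is H2-C8 and the bond to be broken is H2-C2; H2 is the one atom that changes its partner. The reactant is an open chain with no ring and no formal charge. Read from left to right, it begins at an acetal carbon that bears two methoxy groups and one hydrogen. That carbon is joined to C2, a methylene carbon whose two hydrogens are H2 and one unnamed hydrogen. C2 is joined to C8, the carbene carbon. C8 has two neighbours, C2 and N6, and carries no hydrogen. N6 bears two methyl groups, which makes it a dimethylamino nitrogen with three carbon neighbours, C8 among them.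

H2 starts on C2, and its new partner C8 is the neighbouring carbon, bonded directly to C2. The unnamed hydrogen stays on C2. The acetal carbon, its two methoxy groups and the two methyl groups on N6 stand outside the list of bonds that change. One bond forms and one breaks, and C2-C8 rises to a double bond. C8-N6 is drawn as a single bond on both sides.

The product `COC(/[CH:2]=[CH:8]\[N:6](C)C)OC` is an isomer of the reactant, and what is new in it is the C2-C8 double bond and the H2-C8 bond. C2 now bears the acetal carbon and one hydrogen, C8 bears N6 and the former H2, and the acetal carbon and N6 stand cis across the double bond as drawn.

B3LYP-D3(BJ)/def2-SVP for energies, geometries and harmonic frequencies alike, an ideal gas at 298.15 K and 1 atm; in this class one molecule passes through the saddle point, and barriers count from the reactant at its lowest located minimum. From electronic to Gibbs free energy a barrier adds three changes: zero-point energy, thermal enthalpy, and entropy times minus the temperature. The barrier goes from 31.9 kcal/mol in electronic energy to 30.9 kcal/mol in free energy: by -1.0 kcal/mol. 117 reactions of the class are counted: their median correction is -1.6 kcal/mol, and four of five run from -2.6 kcal/mol to -0.8 kcal/mol; here it lies inside that range. What to try on a further reaction of the class: take off 1.6 kcal/mol, allow a margin of 1.0 kcal/mol; at least four cases in five stayed inside that. 31.9 kcal/mol less 1.6 kcal/mol leaves 30.3 kcal/mol; computed: 30.9 kcal/mol; the gap, 0.6 kcal/mol, lies inside the margin.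

How often such an estimate holds was counted on some computed cases of the class; for further cases it may hold less often.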